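Notes to self on the formyl azetidine fragmentation. What the forecaster could see: the drawn structures, the list of bonds that change, the level and the medium. What it could not see: any number from the calculation, be it an energy, a distance or a bond order.

The structures, read off as drawn. The reactant is `O=[CH:3][N:9]1CC(O)[CH2:6]1`, a four-membered ring with the nitrogen N9 in it. N9 carries the formyl carbon C3, and N9 is also bonded to the ring carbon C6, which carries H6. The product side holds `O=[CH2:3]` and `O[C@@H]1C[N:9]=[CH:6]1`. Setting the two sides next to each other gives the bookkeeping. C3-H6 forms. C6-H6 breaks. N9-C3 breaks. C6-N9 rises to a double bond. The reacting atoms H6, C6, N9 and C3 make a ring of four atoms at the transition state, and the hydroxyl group stands on a ring carbon outside that set.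

Now the forecast, kept brief. The forecaster reasoned that H6 would have to go between two carbons that both hang on N9, so that the transition state should be a tight four-centre arrangement. It reasoned that such an arrangement would be poorly stabilised, and it expected a high barrier on that ground. The forecaster argued that the amide bond should be costly to pull apart, since it thought the nitrogen lone pair to be shared with the carbonyl group. It thought that the growing imine character at N9 would help the leaving hydrogen only slightly. The forecaster judged that the hydroxyl group would offer no real assistance. The forecaster held that the step should cost energy overall, so it expected a late transition state. From that it inferred that H6 should already sit closer to C3 than to C6, and it guessed one length for each of these two bonds as well as a barrier.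

Next, the geometry of the three still pictures. For the bond that breaks at carbon, the calculation gives a C6-H6 distance of 1.10 Å in the reactant as the data set optimised it. For the amide bond it gives an N9-C3 distance of 1.36 Å. The saddle point then shows C3-H6 at 1.32 Å and C6-H6 at 1.46 Å and N9-C3 at 1.91 Å at the transition state. On the product side the new bond to hydrogen comes out with a C3-H6 distance of 1.11 Å in the products as the data set optimised them together. The vibration that marks the saddle point comes with a single imaginary frequency of 1271i cm-1.

For how far each bond has changed I need a convention: the charges are IAO charges and the bond orders are of Wiberg's kind, in the IAO basis, at B3LYP-D3(BJ)/def2-SVP on the data set's geometries. On the two breaking bonds the calculation finds that C6-H6 has made 63% of its change in bond order at the transition state, and N9-C3 has made 61% of its change in bond order. The verdict on that pair is that at the transition state, C6-H6 and N9-C3 are about equally far along. For the forming bond, C3-H6 has made 55% of its change in bond order at the transition state. As a single figure for all three: on average the three forming and breaking bonds stand at 60% of their change in bond order. The ring bond that gains order shows a C6-N9 bond order of 1.19, and the evenness of the changes is expressed by a synchronicity of 0.96 at the transition state.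

The charges are worth a line for later. At nitrogen the calculation gives N9 with a charge of -0.19 e in the reactant as the data set optimised it and N9 with a charge of -0.39 e at the transition state. At the ring carbon it gives C6 with a charge of -0.15 e in the reactant as the data set optimised it and C6 with a charge of 0.04 e at the transition state.

Now the energies, with their convention: the level is B97-D3/def2-mSVP in the gas phase and the energies are given in enthalpy, unless something else is named; a barrier is counted from the reactant as the data set optimised it. The energies at B97-D3/def2-mSVP are those of the data set of Grambow, Pattanaik and Green; the set checked that the motion of the imaginary mode fits the bonds that change and reports no path followed down from the saddle point; bond orders, charges and any energy named at B3LYP-D3(BJ)/def2-SVP are ours, on the data set's geometries. For the forward step the calculation gives a barrier of 80.6 kcal/mol in enthalpy at B97-D3/def2-mSVP in the gas phase (above the reactant as the data set optimised it). Between the two sides it gives a reaction energy of 40.1 kcal/mol in enthalpy at B97-D3/def2-mSVP in the gas phase (between the two sides as the data set optimised them). For the way back it gives a 40.6 kcal/mol reverse barrier in enthalpy at B97-D3/def2-mSVP in the gas phase (above the products as the data set optimised them together, as one complex).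

Last, the guesses, item by item. On the height: the blind forecast of 62.0 kcal/mol for the barrier in enthalpy at B97-D3/def2-mSVP in the gas phase (above the reactant as the data set optimised it) came out 18.6 kcal/mol too low. On the look of the saddle point: the blind forecast that the transition state would be late does not hold: the saddle point is central. On the forming bond: the blind forecast of 1.30 Å for C3-H6 at the transition state came out 0.02 Å too short, which counts as a hit. On the breaking bond to hydrogen: the forecast of 1.45 Å for C6-H6 came out 0.01 Å too short, which counts as a hit.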